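Question: how does molecular hydrogen add across the aldehyde group of `CC(C)=C(C)CC=O`, where on the path does the transition state lie, and how high is the barrier?

Start with the drawn structures. In `CC(C)=C(C)C[CH:1]=[O:7]` the reacting carbon C1 carries one hydrogen and a double bond to O7, and its only carbon neighbour is a methylene group. That methylene group leads to a carbon-carbon double bond bearing three methyl groups, which appears unchanged in the product `CC(C)=C(C)C[CH2:1][OH:7]`. The other reactant is `[H][H]`, two hydrogen atoms joined by one bond. Comparing the two sides of `CC(C)=C(C)C[CH:1]=[O:7].[H][H]>>CC(C)=C(C)C[CH2:1][OH:7]` shows what must happen. C1-Ha forms and O7-Hb forms. Hb-Ha breaks. C1-O7 drops to a single bond. The four reacting atoms C1, O7, Hb and Ha close a ring of four atoms at the transition state.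

Three things are open. Does all of this happen in one passage over one saddle point? Where on that passage is the top? Which of the changing bonds has come furthest there?

On the number of passages, the path has a single stage. Two conventions are needed for what comes next: energies are given in electronic energy at B3LYP-D3(BJ)/def2-SVP in the gas phase, unless something else is named, and a barrier is counted from the complex of the two partners, and the bond orders are of Wiberg's kind, in the IAO basis.

Now walk the path from the reactant end. The things to look at near the start of the stretch are the distances from Ha to C1 and from Hb to O7, and the state of the bond between the two hydrogen atoms: at 10% of the stretch of the path in which the bonds change the electronic energy at B3LYP-D3(BJ)/def2-SVP in the gas phase is 34.3 kcal/mol above the complex of the two partners, with C1-Ha at 1.83 Å (bond order 0.04), O7-Hb at 1.82 Å (0.00), Hb-Ha at 0.76 Å (0.81).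

The next place to look is the top of the profile. As for its position, the transition state lies at 54% of the stretch of the path in which the bonds change, and judged by how far the bond changes have come, the transition state is central. The same three bonds are read again there: at 54% of the stretch of the path in which the bonds change the electronic energy at B3LYP-D3(BJ)/def2-SVP in the gas phase is 68.3 kcal/mol above the complex of the two partners, with C1-Ha at 1.49 Å (bond order 0.38), O7-Hb at 1.37 Å (0.19), Hb-Ha at 1.02 Å (0.26).

How do the three bonds compare at this saddle point? For the carbon side of the ring, at the transition state, C1-Ha is less advanced than Hb-Ha. For the oxygen side, Hb-Ha is further along than O7-Hb at the transition state.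

What remains is the height of the climb. For the path just followed, the calculation gives a barrier of 68.3 kcal/mol in electronic energy above the complex of the two partners at B3LYP-D3(BJ)/def2-SVP in the gas phase. A single-point energy on the same geometries yields a barrier of 67.6 kcal/mol in electronic energy above the complex of the two partners at ωB97M-V/def2-TZVP//B3LYP-D3(BJ)/def2-SVP in the gas phase.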